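Which bonds change in `C[CH:3](C)[CH2:9][CH2:4][OH:8]>>C[C:3](C)=[CH2:9].[O:8]=[CH2:4].[H][H]`, and what does the barrier of this step come to in two kinds of calculation? H3-H8 has to be made, and C3-H3, C9-C4 and O8-H8 have to be broken. In this step a hydrogen-hydrogen bond forms, a carbon-carbon bond breaks, a carbon-hydrogen bond breaks, a hydrogen-oxygen bond breaks, a carbon-carbon single bond becomes a double bond and a carbon-oxygen single bond becomes a double bond; the steps of its class, steps that start from one molecule, taken from two public data sets and computed anew, all share this pattern of bonds between the same elements. Membership goes by the changing bonds and by which of them share an atom, not by what else the molecule bears; the largest member has 8 non-hydrogen atoms.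

The reactant, `C[CH:3](C)[CH2:9][CH2:4][OH:8]`, is an open-chain primary alcohol. C3 is a tertiary carbon: it bears two methyl groups, the hydrogen H3 and the methylene carbon C9. C9 is joined to a second methylene carbon, C4, and each of these two carbons bears two hydrogens that carry no label. C4 bears the hydroxyl oxygen O8, and O8 bears H8. The chain of bonds runs from H3 through C3, C9, C4 and O8 to H8, with H3 and H8 at its two ends. At the saddle point the reacting atoms H3, C3, C9, C4, O8 and H8 form a ring of six atoms. The one molecule comes apart into three: the hydrogen molecule `[H][H]`; isobutene, `C[C:3](C)=[CH2:9]`, in which C3-C9 rises to a double bond, with C3 bearing the two methyl groups and C9 a methylene end; and formaldehyde, `[O:8]=[CH2:4]`, in which C4-O8 rises to a double bond, with C4 bearing two hydrogens.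

Counted from the minimum at the reactant end of the path: electronic energies, gas phase, geometries from B3LYP-D3(BJ)/def2-SVP throughout. +8.7 kcal/mol: by so much this step's barrier moves from B3LYP-D3(BJ)/def2-SVP, 80.2 kcal/mol, to ωB97M-V/def2-TZVP, 88.9 kcal/mol. In its class, 42 steps computed alike, the same change comes to +9.6 kcal/mol in the median and to between +7.9 kcal/mol and +10.5 kcal/mol in eight of ten: this step lies inside that span. The barrier at ωB97M-V/def2-TZVP of a next step computed alike is estimated by its barrier at B3LYP-D3(BJ)/def2-SVP with the class's median added, give or take 1.7 kcal/mol: it held in eight of ten or more of these steps. If nothing is added, this step's barrier at B3LYP-D3(BJ)/def2-SVP is 8.7 kcal/mol off the one at ωB97M-V/def2-TZVP; the sum with the median, 89.8 kcal/mol, is 0.9 kcal/mol off, within the allowance. This step is itself among the 42 steps counted.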